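Which bonds change between the labelled atoms in the step `O=[N+]([O-])c1ccc([S@:1]([CH2:2][CH:8]=[CH2:4])=[O:5])cc1>>O=[N+]([O-])c1ccc([S:1][O:5][CH2:4][CH:8]=[CH2:2])cc1`, and what barrier belongs to it?

The reactant `[CH2:4]=[CH:8][CH2:2][S@:1](=[O:5])c1ccc([N+](=O)[O-])cc1` carries three groups on its sulfur atom S1: a benzene ring, the oxygen O5 and the methylene carbon C2 of an allyl group. O5 is drawn with a double bond to S1 and bears nothing else. C2 is joined to S1 and to C8 and carries two hydrogens. C8 carries one hydrogen and a double bond to C4, and C4 is a methylene end with two hydrogens. The benzene ring holds a nitro group para to S1, drawn with a positive nitrogen and one negative oxygen. S1 is drawn as a stereocentre. The step drawn here, read from left to right, is a [2,3]-sigmatropic rearrangement of an allylic sulfoxide or selenoxide (the Mislow-Evans type).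

The reacting atoms are S1, O5, C4, C8 and C2; the benzene ring and its nitro group stay on S1 on both sides of the arrow, with none of their bonds changed. The new bond is C4-O5, which joins the oxygen on sulfur to the alkene end of the allyl group. The bond that breaks is C2-S1, which takes the other end of the allyl group off sulfur. Within the allyl chain, C4-C8 drops to a single bond and C8-C2 rises to a double bond. S1-O5 also drops to a single bond. At the saddle point S1, O5, C4, C8 and C2 form a ring of five atoms. What is new in the product `[CH2:2]=[CH:8][CH2:4][O:5][S:1]c1ccc([N+](=O)[O-])cc1` is the link from S1 through O5 to C4: S1 now bears two groups, the benzene ring and O5, and the allyl group sits on oxygen and ends in the methylene C2.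

Both barriers count from the reactant at its lowest located minimum, at B3LYP-D3(BJ)/def2-SVP in the gas phase, with geometries and harmonic frequencies of that level; in this class one molecule passes through the saddle point. Added here is the change in zero-point energy, the energy that a molecule's vibrations keep even at absolute zero. 10.5 kcal/mol in electronic energy, 9.9 kcal/mol with zero-point energy: a correction of -0.6 kcal/mol. In the 114 reactions counted for this class the median correction is -0.7 kcal/mol, four in five from -1.0 kcal/mol to -0.5 kcal/mol. For a further reaction of the class: its electronic barrier less 0.7 kcal/mol, margin 0.3 kcal/mol: enough in at least four of five counted reactions. For this reaction the median correction gives 9.8 kcal/mol, the computed barrier 9.9 kcal/mol: a gap of 0.1 kcal/mol, inside the margin. With the geometries unchanged, a better level, ωB97M-V/def2-TZVP, gives this step an electronic barrier of 22.7 kcal/mol.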